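Exam question: trace the reaction below along its path from the reactant end to the product end, and state where the transition state lies and how high it stands.

The answer starts at the reactant end, where every bond stands as drawn on the left of `C[N-:9][N+:1]#[C:5]c1ccc(F)cc1.C/[CH:6]=[CH:2]\C=O>>C[N:9]1[N:1]=[C:5](c2ccc(F)cc2)[C@@H:6](C)[C@H:2]1C=O`. The step drawn here, read from left to right, is a 1,3-dipolar cycloaddition of a nitrile imine to an alkene.

On the left, the molecule with the nitrogen chain carries a methyl group on N9, which bears the negative formal charge. N9 is joined to N1, which bears the positive formal charge and a triple bond to C5, and C5 holds a benzene ring with a fluorine atom para to it. The other molecule is an open chain: a methyl group on C6, a double bond from C6 to C2, and an aldehyde carbonyl group on C2.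

On the right, N9, N1, C5, C6 and C2 make up a ring of five atoms. C5-C6 is a new bond and N9-C2 is a new bond, so two bonds form. C6-C2 drops to a single bond, and C5-N1 is drawn as a double bond where the left side has a triple bond. The fluorophenyl ring stays on C5, the methyl group on C6 and the carbonyl group on C2.

For the path that comes next, energies are given in electronic energy at B3LYP-D3(BJ)/def2-SVP in the gas phase and a barrier is counted from the complex of the two partners, unless something else is named. Alongside that, the bond orders are of Wiberg's kind, in the IAO basis.

The atoms to watch are C5 and C6, then N9 and C2, the ends of the two new bonds. Once 3% of the stretch of the path in which the bonds change lies behind, the electronic energy at B3LYP-D3(BJ)/def2-SVP in the gas phase has come to 2.6 kcal/mol above the complex of the two partners; C5-C6 measures 2.62 Å (bond order 0.09), N9-C2 measures 2.77 Å (0.04).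

Where does the transition state lie? The transition state comes at 31% of the stretch of the path in which the bonds change.

What do C5-C6 and N9-C2 show at that saddle point? Once 31% of the stretch of the path in which the bonds change lies behind, the electronic energy at B3LYP-D3(BJ)/def2-SVP in the gas phase has come to 5.0 kcal/mol above the complex of the two partners; C5-C6 measures 2.27 Å (bond order 0.28), N9-C2 measures 2.49 Å (0.16).

How high is that saddle point? The calculation gives a 5.0 kcal/mol barrier at B3LYP-D3(BJ)/def2-SVP in the gas phase, in electronic energy, above the complex of the two partners. Beside it stands a 7.4 kcal/mol barrier at ωB97M-V/def2-TZVP//B3LYP-D3(BJ)/def2-SVP in the gas phase, in electronic energy, above the complex of the two partners.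

How far have the bond changes come at the transition state? Judged by how far the bond changes have come at the transition state, 22% on average (under 40% early, over 60% late), the transition state is early; the per cent of the stretch says where it lies on the way, which is another measure. Along the path the bonds change in one stage.

In shape the transition state is s-trans: the reacting atoms form a ring of five atoms, and the oxygen of the carbonyl group on C2 lies on the side of its bond to C2 away from the double bond C6-C2.

The same four atoms, C5, C6, N9 and C2, are the ones to read at the next point. Once 75% of the stretch of the path in which the bonds change lies behind, the electronic energy at B3LYP-D3(BJ)/def2-SVP in the gas phase has come to 19.3 kcal/mol below the complex of the two partners; C5-C6 measures 1.70 Å (bond order 0.87), N9-C2 measures 2.00 Å (0.63).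

The path goes on beyond the point at 75% of that stretch: the energy there is still 34.8 kcal/mol above the minimum at the product end of the path. The calculation assigns the step a -54.1 kcal/mol reaction energy at B3LYP-D3(BJ)/def2-SVP in the gas phase, in electronic energy, between the minima at the two ends of the path. This step's reaction energy is better taken from ωB97M-V/def2-TZVP, which on the same geometries gives -63.0 kcal/mol.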